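Which groups sit on the reacting atoms of `C[C:2](C)=[N+:8]=[N-:7].CC(=O)OC[C:4]#[C:5]C>>CC(=O)OC[C:4]1=[C:5](C)[C:2](C)(C)[N:8]=[N:7]1`? C2 of the diazo compound carries two methyl groups, and N7 is the terminal nitrogen, joined to N8. On the alkyne, C5 carries a methyl group and C4 carries a methylene group that bears the acetate ester. The step drawn here, read from left to right, is a 1,3-dipolar cycloaddition of a diazo compound to an alkyne. The new bonds are C2-C5 and N7-C4. The drawn product has a ring of five atoms: C2, C5, C4, N7 and N8.

How high should the barrier be? The forecaster reasoned that the two methyl groups would make C2 a more nucleophilic end of the dipole. It reasoned that the same groups would also hamper the approach of C2 to C5. The forecaster judged both alkyne substituents weakly donating, probably a mistake for the acetoxymethyl group, which is mildly withdrawing by induction, and it expected a wide orbital gap. It expected a barrier above that of an electron-poor alkyne.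

What should the reaction energy look like? The forecaster reasoned that two pi bonds would give way to two sigma bonds and that a high-energy diazo group would be consumed. It expected an exothermic addition, slightly tempered by the quaternary centre and the lost linearity of the alkyne.

How high is the barrier, then? What follows is electronic energy at ωB97M-V/def2-TZVP on geometries from B3LYP-D3(BJ)/def2-SVP in the gas phase, with each barrier counted from the separated molecules, wherever nothing else is named. The calculation gives a barrier of 12.4 kcal/mol at ωB97M-V/def2-TZVP//B3LYP-D3(BJ)/def2-SVP in the gas phase, in electronic energy, above the separated molecules. On the height of this climb, the blind forecast of 18.0 kcal/mol for the barrier in electronic energy above the separated molecules at ωB97M-V/def2-TZVP//B3LYP-D3(BJ)/def2-SVP in the gas phase lies 5.6 kcal/mol over the calculated value.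

What does each further kind of energy make of that number? Zero-point energy is the vibrational energy that a molecule retains in its lowest vibrational state. Its inclusion gives a barrier of 13.5 kcal/mol at ωB97M-V/def2-TZVP//B3LYP-D3(BJ)/def2-SVP in the gas phase, in electronic energy with zero-point energy, above the separated molecules. Next comes a barrier of 12.9 kcal/mol at ωB97M-V/def2-TZVP//B3LYP-D3(BJ)/def2-SVP in the gas phase, in enthalpy, above the separated molecules. The step to free energy gives a barrier of 26.6 kcal/mol at ωB97M-V/def2-TZVP//B3LYP-D3(BJ)/def2-SVP in the gas phase, in free energy (harmonic, 1 atm), above the separated molecules. The treatment of the low modes then brings a barrier of 27.1 kcal/mol at ωB97M-V/def2-TZVP//B3LYP-D3(BJ)/def2-SVP in the gas phase, in free energy (low modes after Grimme, 1 atm), above the separated molecules. The other standard state brings a barrier of 24.7 kcal/mol at ωB97M-V/def2-TZVP//B3LYP-D3(BJ)/def2-SVP in the gas phase, in free energy (harmonic, 1 M), above the separated molecules, and with the low modes treated as before it brings a barrier of 25.2 kcal/mol at ωB97M-V/def2-TZVP//B3LYP-D3(BJ)/def2-SVP in the gas phase, in free energy (low modes after Grimme, 1 M), above the separated molecules.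

From where should the count start? The path itself begins at a complex of the two partners. That zero yields a barrier of 18.1 kcal/mol at ωB97M-V/def2-TZVP//B3LYP-D3(BJ)/def2-SVP in the gas phase, in electronic energy, above the complex of the two partners. The same zero, with the Grimme treatment, yields a barrier of 19.7 kcal/mol at ωB97M-V/def2-TZVP//B3LYP-D3(BJ)/def2-SVP in the gas phase, in free energy (low modes after Grimme, 1 atm), above the complex of the two partners.

How far apart do the two zeros lie at the level of the geometries? Counted from the complex of the two partners the barrier in electronic energy at B3LYP-D3(BJ)/def2-SVP in the gas phase is 8.0 kcal/mol higher than counted from the separated molecules. The depth of the complex is no sharp number here: in a double-zeta basis close partners borrow each other's basis functions, and that lowers both the complex and the transition state by a few kcal/mol against the separated molecules.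

Where does the step lead? The path has a reaction energy of -54.9 kcal/mol at ωB97M-V/def2-TZVP//B3LYP-D3(BJ)/def2-SVP in the gas phase, in electronic energy, between the minima at the two ends of the path. The same path has a reaction energy of -48.9 kcal/mol at B3LYP-D3(BJ)/def2-SVP in the gas phase, in electronic energy, between the minima at the two ends of the path. The two sides have a reaction energy of -62.5 kcal/mol at ωB97M-V/def2-TZVP//B3LYP-D3(BJ)/def2-SVP in the gas phase, in electronic energy, between the separate, relaxed molecules of the two sides. The blind forecast of -42.0 kcal/mol for the reaction energy in electronic energy between the separate, relaxed molecules of the two sides at ωB97M-V/def2-TZVP//B3LYP-D3(BJ)/def2-SVP in the gas phase lies 20.5 kcal/mol over the calculated value.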